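`C[S@@:2]([CH2:6][C:8](c1ncco1)=[CH2:1])=[O:3]`

The ring of atoms in which the bonds change has five members, S2, O3, C1, C8 and C6, and the reaction as drawn is `C[S@@:2]([CH2:6][C:8](c1ncco1)=[CH2:1])=[O:3]>>C[S:2][O:3][CH2:1][C:8](c1ncco1)=[CH2:6]`. The reactant is a sulfoxide. Its sulfur, S2, carries a methyl group, the oxygen O3 and the methylene carbon C6, and it is drawn with a defined configuration. C6 is joined to C8, and C8 holds the terminal methylene carbon C1 by a double bond. The third group on C8 is an oxazole ring, attached through the ring carbon that stands between its nitrogen and its oxygen. C1 and C6 carry hydrogens and no other group. In the step, the oxygen O3 attaches to the far end of the carbon chain: C1-O3 forms, and C6-S2 breaks, which takes the sulfur off C6. Along the chain, C1-C8 drops to a single bond and C8-C6 rises to a double bond. S2-O3 drops to a single bond. The product is a sulfenate ester, in which O3 links S2 to C1 and C6 is the new terminal methylene carbon. 32 reactions that we have computed ourselves make up a card (a summary in numbers, counted over reactions of one class) of this reaction's class: each is, as drawn, a [2,3]-sigmatropic rearrangement of an allylic sulfoxide or selenoxide (the Mislow-Evans type); all of them start from an allyl methyl sulfoxide with a group on the middle carbon or an (E) group on the far end carbon of the allyl part, or a sulfoxide with an unsubstituted allyl group and a carbon group other than methyl on sulfur; they have 11 to 15 non-hydrogen atoms in all. Energies are electronic energies at ωB97M-V/def2-TZVP//B3LYP-D3(BJ)/def2-SVP in the gas phase; a barrier counts from the minimum at the reactant end of the path. 24.4 kcal/mol is the card's median barrier, and 23.0 kcal/mol to 26.3 kcal/mol holds eight of ten of its barriers. On its own members, one left out at a time, the card's estimate errs by 1.3 kcal/mol on the mean and stays within two kcal/mol for 81% of them. Estimated from the other members alone, this reaction's barrier is 24.3 kcal/mol. Computed, this reaction's barrier comes to 26.4 kcal/mol. This barrier lies at the upper edge of the span in which eight of ten of the card's barriers lie, within 0.1 kcal/mol of that end. The estimate came out 2.1 kcal/mol too low, a miss larger than the card's mean error of 1.3 kcal/mol. At the saddle point, C1-O3 measures 2.03 Å to 2.13 Å in eight of ten of the card's reactions, 2.06 Å by the card's estimate and 2.03 Å in the calculation; C6-S2 measures 2.44 Å to 2.61 Å in eight of ten of the card's reactions, 2.48 Å by the card's estimate and 2.42 Å in the calculation.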